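`C[N+:7](=[CH2:9])[N-:3]C(=O)C(F)(F)F.C/[CH:6]=[CH:2]\[N+](=O)[O-]>>C[N:7]1[CH2:9][C@H:2]([N+](=O)[O-])[C@H:6](C)[N:3]1C(=O)C(F)(F)F`

`C[N+:7](=[CH2:9])[N-:3]C(=O)C(F)(F)F.C/[CH:6]=[CH:2]\C=O>>C[N:7]1[CH2:9][C@@H:2](C=O)[C@@H:6](C)[N:3]1C(=O)C(F)(F)F`

The pair shown is made of two reactions of a single class: from left to right as drawn, a 1,3-dipolar cycloaddition of an azomethine imine to an alkene each time.

Same in both, left-hand side: the azomethine imine. Its N7 bears a positive formal charge and a methyl group and is double-bonded to the methylene carbon C9; its N3, joined to N7, bears a negative formal charge and the trifluoroacetyl group. Its partner on the left is in each case an alkene with the double bond C2-C6, a methyl group on C6 and one other group on C2.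

Right-hand side, in each case: one molecule, built on a five-membered ring that runs N7, C9, C2, C6, N3 and back to N7. The formal charges on N7 and N3 are gone. For both members alike, C9-C2 forms and N3-C6 forms; these two new bonds tie the two left-hand molecules into the ring. C9-N7 drops to a single bond. C2-C6 drops to a single bond.

One group is changed. The nitro member carries a nitro group on C2, joined through its nitrogen; the formyl member carries a formyl group on C2, joined through its carbon. So on both sides the group sits directly on an atom whose bonds change: on the left C2 is an alkene carbon, on the right a ring carbon bonded to C9 and C6. On the right, N3 and N7 each stand two bonds from C2.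

Only the level changes; the reaction energies stay electronic and in the gas phase; reaction energies are ranked with their signs, the more negative being the lower, and not ranked at 1.0 kcal/mol or less apart; both reaction energies are defined alike: the difference between the separate, relaxed molecules of the two sides, with the left-hand side subtracted; the four numbers rest on the structures optimised at B3LYP-D3(BJ)/def2-SVP.

At B3LYP-D3(BJ)/def2-SVP the nitro member shows a reaction energy of -46.2 kcal/mol, the formyl member one of -39.1 kcal/mol; the difference comes to 7.1 kcal/mol, and the lower value belongs to the nitro member.

The nitro member's reaction energy at ωB97M-V/def2-TZVP amounts to -47.3 kcal/mol, the formyl member's to -42.2 kcal/mol, so that the nitro member lies 5.1 kcal/mol lower.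

The difference, the formyl member's reaction energy less the nitro member's, is what a formal exchange would cost or give: the formyl member's reaction forwards together with the nitro member's backwards.

The nitro member's reaction energy shifts by -1.1 kcal/mol between B3LYP-D3(BJ)/def2-SVP and ωB97M-V/def2-TZVP; the formyl member's shifts by -3.1 kcal/mol; with its sign, the difference is +7.1 kcal/mol before and +5.1 kcal/mol after the change, 2.0 kcal/mol apart.

In this class, where 113 pairs of 146 reactions are counted, a pair's difference changes by a median of 0.5 kcal/mol, against 1.9 kcal/mol for a reaction energy alone, both as sizes; in eight pairs out of ten the change is 1.0 kcal/mol or less; ranking is possible at B3LYP-D3(BJ)/def2-SVP for 82 pairs: at ωB97M-V/def2-TZVP the ranking comes out the same in 72, opposite in none, too close to call in 10; that count includes this pair.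

In the case of one more pair from this class, take the difference as it stands at B3LYP-D3(BJ)/def2-SVP and use that value at ωB97M-V/def2-TZVP: eight pairs out of ten stay within 1.0 kcal/mol; the lower member stays the lower in 72 of 82 pairs that can be ranked; one reaction energy alone shifts by 1.9 kcal/mol in the median, at least double the 0.5 kcal/mol of a difference; whether either level is right in itself, these counts do not say.

For this pair the rule is off by 2.0 kcal/mol, a miss outside the 1.0 kcal/mol that covers eight pairs in ten; the nitro member stays the lower member, at B3LYP-D3(BJ)/def2-SVP and at ωB97M-V/def2-TZVP.

How often such an estimate holds was counted on some computed cases of the class; for further cases it may hold less often.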